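`C[Si](C)(C)[C:5](=[O:6])[CH:9]=[C:2]=[O:8].CO[C:1]#[CH:3]>>CO[c:1]1[o:6][c:5]([Si](C)(C)C)[cH:9][c:2](=[O:8])[cH:3]1`

`Fc1c(F)c(F)c([C:5]([CH:9]=[C:2]=[O:8])=[O:6])c(F)c1F.CO[C:1]#[CH:3]>>CO[c:1]1[o:6][c:5](-c2c(F)c(F)c(F)c(F)c2F)[cH:9][c:2](=[O:8])[cH:3]1`

The two reactions shown share their class: either one, taken from left to right as drawn, is a [4+2] cycloaddition of an alpha-oxoketene with an alkyne to a 4H-pyran-4-one.

Both the trimethylsilyl member and the pentafluorophenyl member start from the same alkyne, which carries a methoxy group on C1 and a hydrogen on C3. Its partner on the left-hand side of each is an alpha-oxoketene: the ketene unit of O8, C2 and C9 is joined through C9 to the carbonyl carbon C5, which bears O6. The right-hand side of each member is one molecule with a six-membered ring that holds one oxygen atom. That ring runs through O6, C1, C3, C2, C9 and C5, with O8 on C2 as a carbonyl oxygen outside it.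

Two bonds form in both members: O6-C1 and C2-C3. No bond breaks. O6-C5 drops to a single bond, and so does C9-C2, while C5-C9 rises to a double bond. C1-C3, a triple bond on the left-hand side, is a double bond on the right-hand side.

The one group changed is the group on C5. In the trimethylsilyl member, a silicon atom with three methyl groups is bonded to C5. In the pentafluorophenyl member, a ring of six carbons with five fluorine atoms is bonded to C5 through its remaining carbon. On the left-hand side, this group stands on C5, an atom whose bonds change, next to O6 and C9. On the right-hand side, it stands on that atom as a ring carbon, next to O6, one end of the new bond O6-C1, with C2-C3 further off.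

Structures are not part of the comparison: reactants and products are those optimised at B3LYP-D3(BJ)/def2-SVP for both levels; a difference of 1.0 kcal/mol or less is too close to call; above that, the lower reaction energy is the more negative or less positive one; right-hand side less left-hand side, taken between the separate, relaxed molecules of the two sides: that is either member's reaction energy; only the level changes; the reaction energies stay electronic and in the gas phase.

At M06-2X/def2-TZVP, -73.6 kcal/mol is computed as the reaction energy of the trimethylsilyl member, -70.7 kcal/mol as that of the pentafluorophenyl member; the difference comes to 2.9 kcal/mol, and the lower value belongs to the trimethylsilyl member.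

At ωB97M-V/def2-TZVP the trimethylsilyl member shows a reaction energy of -74.7 kcal/mol, the pentafluorophenyl member one of -71.3 kcal/mol; the difference comes to 3.4 kcal/mol, and the lower value belongs to the trimethylsilyl member.

Run the pentafluorophenyl member's reaction forwards and the trimethylsilyl member's backwards, on paper: the energy of that exchange is the pentafluorophenyl member's reaction energy less the trimethylsilyl member's.

As the level changes, the trimethylsilyl member's reaction energy shifts by -1.1 kcal/mol, the pentafluorophenyl member's by -0.6 kcal/mol; the difference reads +2.9 kcal/mol at M06-2X/def2-TZVP and +3.4 kcal/mol at ωB97M-V/def2-TZVP and so changes by 0.5 kcal/mol.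

In this class, where 333 pairs of 229 reactions are counted, a pair's difference changes by a median of 0.3 kcal/mol, against 0.5 kcal/mol for a reaction energy alone, both as sizes; in eight pairs out of ten the change is 0.6 kcal/mol or less; for the 214 pairs that can be ranked at M06-2X/def2-TZVP, the ranking at ωB97M-V/def2-TZVP is the same in 202, reversed in none and too close to call in 12; this pair is part of that count.

For a pair of the class that was not counted, estimate the difference at ωB97M-V/def2-TZVP by the one at M06-2X/def2-TZVP; eight times out of ten the two lie within 0.6 kcal/mol; in 202 of the 214 ranked pairs the lower member stays the same; single reaction energies are shifted more, but less than twice as much: 0.5 kcal/mol against 0.3 kcal/mol in the median; agreement between the two settings is counted; the accuracy of either level is a separate matter.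

Carried over unchanged, this pair's difference would be off by 0.5 kcal/mol, within the 0.6 kcal/mol allowed; the ranking is the same both times: the trimethylsilyl member lies lower at M06-2X/def2-TZVP and at ωB97M-V/def2-TZVP.

How often such an estimate holds was counted on some computed cases of the class; for further cases it may hold less often.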